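In `N#CC/[C:4]([CH2:6]C#N)=[O+:5]/[O-:2]>>N#CC/[C:4](=[CH:6]\C#N)[O:5][OH:2]`, H6-O2 forms. H6-C6 breaks in the same step. As drawn, from left to right, this step is a 1,4-shift of a hydrogen from the syn alkyl group of a carbonyl oxide to its end oxygen. The reactant is a carbonyl oxide: C4 is double-bonded to O5, which carries the formal positive charge, and O5 is singly bonded to the end oxygen O2, which carries the formal negative charge. C4 bears two alkyl groups, each a methylene carbon joined to a cyano group. The reacting one is C6, which holds H6, another hydrogen and its cyano group. In the product, C4 bears a hydroperoxide group whose end oxygen O2 holds the former H6, and both formal charges are gone. C6-C4 rises to a double bond, C4-O5 drops to a single bond, and C6 now bears one hydrogen and the cyano group. Gas phase, electronic energies, barriers from the reactant at its lowest located minimum; the geometries come from B3LYP-D3(BJ)/def2-SVP. This step's barrier reads 11.1 kcal/mol at B3LYP-D3(BJ)/def2-SVP and 12.4 kcal/mol at B3LYP-D3(BJ)/def2-TZVP, a move by +1.3 kcal/mol. For that change the class's median is +1.3 kcal/mol over 52 steps computed alike; eight of ten lie between +0.6 kcal/mol and +1.8 kcal/mol; this step lies inside that span. For a next step of this class computed alike, add the class's median to its barrier at B3LYP-D3(BJ)/def2-SVP and allow 0.7 kcal/mol either way for the barrier at B3LYP-D3(BJ)/def2-TZVP: of the steps counted, eight of ten or more bear that out. With nothing added this step's barriers at B3LYP-D3(BJ)/def2-SVP and at B3LYP-D3(BJ)/def2-TZVP lie 1.3 kcal/mol apart; adding the median gives 12.4 kcal/mol and leaves 0.0 kcal/mol: within the allowance. This step is one of the 52 steps counted.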